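`c1ccc([C:6]#[N+:7][N-:10][C:5]2=[C:4]([CH3:8])CCC2)cc1`

Which groups sit on the reacting atoms? A phenyl ring sits on C6. C8 is the carbon of a methyl group on C4, a member of a five-membered ring, and H8 is one of the three hydrogens of that methyl group. The step as drawn is `c1ccc([C:6]#[N+:7][N-:10][C:5]2=[C:4]([CH3:8])CCC2)cc1>>c1ccc(/[CH:6]=[N:7]/[N:10]=[C:5]2/CCC[C:4]2=[CH2:8])cc1`.

As drawn, from left to right, this step is a [1,6] shift of hydrogen from a methyl group, cis to the dipole on the far carbon of the vinyl group, to the nitrile carbon of an N-vinyl nitrile imine, giving an azine. This shift is one of two rival steps of this nitrile imine, and this calculation does not show it to beat the other, ring closure to a 4H-pyrazole.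

What stands on the left? The molecule `[CH3:8][C:4]1=[C:5]([N-:10][N+:7]#[C:6]c2ccccc2)CCC1` is the nitrile imine, neutral overall with two formal charges: plus on N7, minus on N10. C6, N7 and N10 make up its nitrile imine unit, and C6 holds no hydrogen. N10 stands on C5. C5 and C4 share the double bond of the ring, and these two carbons are the vinyl group.

What stands on the right? The molecule `C=C1CCC/C1=N/N=C/c1ccccc1` is the azine, an isomer of the nitrile imine, and it bears no formal charge. Its five-membered ring holds no double bond.

Which bonds differ between the two sides? One bond forms, H8-C6, and one breaks, H8-C8. On the right C8 is a methylene end with two hydrogens. C8-C4 rises to a double bond, and C5-N10 rises to a double bond. C4-C5 drops to a single bond. N7-C6, a triple bond on the left, is a double bond on the right.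

Everything here is at B3LYP-D3(BJ)/def2-SVP in the gas phase, the geometries and harmonic frequencies too; the two reaction energies told here are taken between the reactant and the product, each at its lowest located minimum, as the product side's energy less the reactant side's; in this class one molecule becomes another. The electronic reaction energy of this step, -21.0 kcal/mol, becomes -20.2 kcal/mol with zero-point energy: the correction amounts to +0.8 kcal/mol. The correction is a change in zero-point energy, the energy that every vibration keeps even at absolute zero: no molecule is gained or lost here, so the correction reflects stiffer or softer vibrations, not more or fewer of them.

Class aside, over 17,607 computed steps in which one molecule becomes another, none larger than 26 non-hydrogen atoms, the corrections centre on a median of 0.0 kcal/mol, with four in five between -0.9 kcal/mol and +1.9 kcal/mol; so the rule by the count of molecules reads, for a step of no known class: its electronic reaction energy unchanged, with 1.9 kcal/mol as the margin. +0.7 kcal/mol is the median correction of 99 counted steps of this one class; four in five of them lie from +0.3 kcal/mol to +1.0 kcal/mol; this step lies inside that range. To estimate the reaction energy with zero-point energy of a further step of this class, add 0.7 kcal/mol to its electronic reaction energy and allow a margin of 0.4 kcal/mol (how far that range reaches from its median: at least four in five of the counted steps stay within that margin); what the margin covers is the correction's spread, not the error of a reaction energy; the class's margin, 0.4 kcal/mol, is more than half of its median correction's 0.7 kcal/mol: the class's rule tells the sign of the correction rather than its size.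

This step by the count of molecules: -21.0 kcal/mol unchanged, against -20.2 kcal/mol from the calculation, a gap of 0.8 kcal/mol, inside the count's margin of 1.9 kcal/mol. The class's rule on this step: -21.0 kcal/mol plus 0.7 kcal/mol gives -20.3 kcal/mol, which lies 0.1 kcal/mol from the computed -20.2 kcal/mol, inside the class's margin of 0.4 kcal/mol; here the class's rule comes nearer. B3LYP-D3(BJ)/def2-SVP puts this step's electronic reaction energy too high: on the same geometries ωB97M-V/def2-TZVP gives -28.2 kcal/mol.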